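Which bonds change in this step, and what should I make of its barrier?

Let us read off the groups on and next to the reacting atoms in `[H]/N=C(\N)[CH:1]([C-:7]=[NH2+:5])[C:4](=C)O>>[H]/N=C(N)/[CH:1]=[C:7](\[C:4](=C)O)[NH2:5]`. The class of this step gathers steps that start from one molecule, drawn from a public data set and recomputed at one level, in each of which, as here, a carbon-carbon bond forms, a carbon-carbon bond breaks, a carbon-carbon single bond becomes a double bond and a carbon-nitrogen double bond becomes a single bond. The sorting looks at the changing bonds and at which of them share an atom, at nothing beyond in the molecule; the members hold up to 9 non-hydrogen atoms.

The reactant is a single molecule, neutral overall, that carries two formal charges. C1 bears one hydrogen and has three carbon neighbours: the carbon of an amidine group, C7 and C4. The amidine group holds an imine nitrogen and an amino nitrogen, and neither of them is a labelled atom. C7 bears no hydrogen; it carries the formal minus charge and is double-bonded to N5. N5 bears two hydrogens and the formal plus charge. C4 bears a hydroxyl group and is double-bonded to a methylene end. The three labelled carbons form an open chain with C1 in the middle, and C4 and C7 share no bond in the reactant.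

In the step, the C4-C1 bond breaks and the C4-C7 bond forms. C7-N5 drops to a single bond, and C7-C1 rises to a double bond. At the saddle point C1, C4 and C7 form a ring of three atoms, and N5 lies outside it. In the product both formal charges are gone: C1 bears the amidine group and one hydrogen beside its new double bond to C7, and C7 now bears C4 and the amino nitrogen N5.

Measured from the minimum at the reactant end of the path, the two barriers share one level, B3LYP-D3(BJ)/def2-SVP, which also gave geometries and harmonic frequencies; the gas counts as ideal, 1 atm, 298.15 K; in this class one molecule passes through the saddle point. Three terms lead from the electronic barrier to the free energy of activation: zero-point energy, thermal enthalpy, and minus the temperature times the entropy, each as a change. A correction of -2.1 kcal/mol leads from this step's barrier of 46.2 kcal/mol in electronic energy to 44.1 kcal/mol in free energy. In the 114 steps counted for this class the median correction is -1.3 kcal/mol, four in five from -2.2 kcal/mol to -0.5 kcal/mol; this step's correction lies inside that range. An estimate for a further step of the class: its electronic barrier with 1.3 kcal/mol taken off, give or take 0.9 kcal/mol; at least four counted steps in five bear that out. On this step the rule predicts 44.9 kcal/mol, the calculation finds 44.1 kcal/mol, 0.8 kcal/mol away, inside the margin.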